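How high is the barrier of the step `O=[c:2]1[o:6][n:5][c:4](-[c:7]2ccccc2C(F)F)[o:8]1>>O=[C:2]=[O:6].FC(F)c1cccc[c:7]1[N:5]=[C:4]=[O:8]`, how long are the changing bonds at its transition state, and how far has each bond come there?

The forecaster pictured the five-membered ring coming apart, with carbon dioxide leaving and the aryl group moving from C4 to N5. The step drawn here, read from left to right, is a loss of carbon dioxide from a dioxazolone to an isocyanate (the Lossen type).

The structures show what has to happen. The ring runs from C2 through O6, N5, C4 and O8 back to C2. C2 carries an exocyclic oxygen, and C4 carries the aryl group through C7. The aryl ring bears a difluoromethyl group on the carbon next to C7. In the product, C7 stands on N5, so C7-N5 is the new bond. Three bonds break: C7-C4, N5-O6 and C2-O8. C4-O8 rises to a double bond, and O6-C2 rises to a double bond as well. Carbon dioxide leaves with C2 and O6, while N5, C4 and O8 stay with the aryl group.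

The forecaster reasoned that N5-O6 was the weakest link of the ring. It expected this bond to be the most advanced of the set at the transition state. The forecaster guessed a length for N5-O6 on that ground. The migration should demand real loosening of C7-C4, with C7 bridging C4 and N5 in a three-centre arrangement. The new C7-N5 bond should be only partly formed at that point. The forecaster reasoned that a partly broken C7-C4 should be clearly stretched at the saddle point. The forecaster expected the aryl pi system to ease the barrier by assisting the shift. The ortho difluoromethyl group should work slightly the other way, since it should withdraw electrons. The forecaster concluded that the barrier should be set with these two effects in mind. Taken as a whole, the transition state should be central: the N5-O6 cleavage advanced, the aryl shift partway through, and the carbon dioxide fragment still attached.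

Now the calculation, and the height of the climb is the first number to fix. Barriers are counted from the minimum at the reactant end of the path; unless something else is named they are given in electronic energy, in the gas phase, at ωB97M-V/def2-TZVP//B3LYP-D3(BJ)/def2-SVP. The calculation arrives at a barrier in electronic energy above the minimum at the reactant end of the path at ωB97M-V/def2-TZVP//B3LYP-D3(BJ)/def2-SVP in the gas phase that comes to 43.0 kcal/mol. The blind forecast of 34.0 kcal/mol for the barrier in electronic energy above the minimum at the reactant end of the path at ωB97M-V/def2-TZVP//B3LYP-D3(BJ)/def2-SVP in the gas phase was 9.0 kcal/mol too low. The same path carries a -44.1 kcal/mol reaction energy in electronic energy between the minima at the two ends of the path at ωB97M-V/def2-TZVP//B3LYP-D3(BJ)/def2-SVP in the gas phase.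

The geometry comes next. The optimised saddle point has a single imaginary frequency of 431i cm-1. The aryl carbon's bond to the ring shows C7-C4 measuring 1.46 Å at the reactant end of the path, and next comes C7-C4 measuring 1.53 Å at the transition state. The forecast of 1.95 Å for C7-C4 was 0.42 Å too long. The nitrogen-oxygen bond of the ring shows N5-O6 measuring 1.40 Å at the reactant end of the path, and next comes N5-O6 measuring 1.92 Å at the transition state. The forecast of 2.00 Å for N5-O6 was 0.08 Å too long, which counts as a hit. The ring bond at the carbonyl carbon shows C2-O8 measuring 1.38 Å at the reactant end of the path, and then C2-O8 measuring 2.13 Å at the transition state. The new bond has C7-N5 measuring 2.15 Å, set against C7-N5 measuring 1.39 Å at the product end of the path.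

What remains is the electronic look of the saddle point. By bond order is meant the Wiberg bond order in the IAO basis, by charge the IAO charge, at B3LYP-D3(BJ)/def2-SVP. For the ring oxygen that stays with the aryl group, the charges are a charge of -0.30 e on O8 at the reactant end of the path and a charge of -0.45 e on O8 at the transition state. The oxygen that departs with C2 has a charge of -0.21 e on O6 at the reactant end of the path, and then a charge of -0.30 e on O6 at the transition state.

The motion across the saddle point can be read from the imaginary mode. N5-O6 makes up 43% of the stretching of the four forming and breaking bonds in the imaginary mode, and C2-O8 makes up 35% of the stretching of the four forming and breaking bonds in the imaginary mode. C7-N5 makes up 20% of the stretching of the four forming and breaking bonds in the imaginary mode, and C7-C4 makes up 1% of the stretching of the four forming and breaking bonds in the imaginary mode.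

How far has each bond come? C7-C4 stands at 22% of its change in bond order at the transition state, and N5-O6 stands at 64% of its change in bond order. C7-N5 stands at 15% of its change in bond order, and C2-O8 stands at 80% of its change in bond order. The forecast that N5-O6 would be the most advanced bond does not hold: C2-O8 has come further. On average the four forming and breaking bonds stand at 45% of their change in bond order, with a synchronicity of 0.60 at the transition state. The blind forecast that the transition state would be central holds: the saddle point is central.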